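I read the drawing: `Fc1cc(F)cc([C:5]2=[CH:8][C@@H:7]([SiH3:6])[CH:9]=[CH:3]2)c1>>Fc1cc(F)cc([C:5]2=[CH:3][C@H:9]([SiH3:6])[CH:7]=[CH:8]2)c1`. The silyl group sits on C7, and the ring neighbours of C7 are C8 and C9. C5 carries a phenyl ring with two fluorines, and C5 is joined to C8 and C3. The ring has five atoms, all carbon. On the right the silyl group sits on C9.

So I write down the changes. Si6-C9 forms. Si6-C7 breaks. C7-C8 and C3-C5 each rise to a double bond. C9-C3 and C5-C8 each drop to a single bond. The two sides carry the same groups in the same order around the ring, and the drawn stereo marks make them mirror images.

The step drawn here, read from left to right, is a [1,5]-sigmatropic shift of a silyl group around a cyclopentadiene ring.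

Now I fix the geometry. The saddle point and the minima on both sides were optimised at B3LYP-D3(BJ)/def2-SVP. Every other level I take is a single point on those geometries.

Two questions are open. How high is the barrier at each level? What is the reaction energy at each level?

The level is B3LYP-D3(BJ)/def2-SVP in the gas phase and the energies are given in electronic energy, unless something else is named; a barrier is counted from the reactant at its lowest located minimum. I begin with the geometry's own level. The calculation gives a 14.2 kcal/mol barrier in electronic energy above the reactant at its lowest located minimum at B3LYP-D3(BJ)/def2-SVP in the gas phase. Between the two sides stands a reaction energy of 0.0 kcal/mol in electronic energy between the separate, relaxed molecules of the two sides at B3LYP-D3(BJ)/def2-SVP in the gas phase.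

I keep the basis set and change the method. This single point yields an 11.8 kcal/mol barrier in electronic energy above the reactant at its lowest located minimum at PBE0-D3(BJ)/def2-SVP//B3LYP-D3(BJ)/def2-SVP in the gas phase. Beside it I note a reaction energy of 0.0 kcal/mol in electronic energy between the separate, relaxed molecules of the two sides at PBE0-D3(BJ)/def2-SVP//B3LYP-D3(BJ)/def2-SVP in the gas phase. Set against B3LYP-D3(BJ)/def2-SVP, PBE0-D3(BJ)/def2-SVP//B3LYP-D3(BJ)/def2-SVP lowers the barrier, counted from the reactant at its lowest located minimum, by 2.5 kcal/mol, both in electronic energy in the gas phase.

Next I take one method through three basis sets. The opening single point of that series brings a 12.1 kcal/mol barrier in electronic energy above the reactant at its lowest located minimum at M06-2X/6-31G(d)//B3LYP-D3(BJ)/def2-SVP in the gas phase. With it comes a reaction energy of 0.0 kcal/mol in electronic energy between the separate, relaxed molecules of the two sides at M06-2X/6-31G(d)//B3LYP-D3(BJ)/def2-SVP in the gas phase. Set against B3LYP-D3(BJ)/def2-SVP, M06-2X/6-31G(d)//B3LYP-D3(BJ)/def2-SVP lowers the barrier, counted from the reactant at its lowest located minimum, by 2.2 kcal/mol, both in electronic energy in the gas phase.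

I change the basis set. Now I have a 12.3 kcal/mol barrier in electronic energy above the reactant at its lowest located minimum at M06-2X/6-311+G(d,p)//B3LYP-D3(BJ)/def2-SVP in the gas phase. The two sides stand at a reaction energy of 0.0 kcal/mol in electronic energy between the separate, relaxed molecules of the two sides at M06-2X/6-311+G(d,p)//B3LYP-D3(BJ)/def2-SVP in the gas phase. Set against B3LYP-D3(BJ)/def2-SVP, M06-2X/6-311+G(d,p)//B3LYP-D3(BJ)/def2-SVP lowers the barrier, counted from the reactant at its lowest located minimum, by 2.0 kcal/mol, both in electronic energy in the gas phase.

The third basis set is next. Here I get an 11.6 kcal/mol barrier in electronic energy above the reactant at its lowest located minimum at M06-2X/def2-TZVP//B3LYP-D3(BJ)/def2-SVP in the gas phase. Beside it I write a reaction energy of 0.0 kcal/mol in electronic energy between the separate, relaxed molecules of the two sides at M06-2X/def2-TZVP//B3LYP-D3(BJ)/def2-SVP in the gas phase. Set against B3LYP-D3(BJ)/def2-SVP, M06-2X/def2-TZVP//B3LYP-D3(BJ)/def2-SVP lowers the barrier, counted from the reactant at its lowest located minimum, by 2.7 kcal/mol, both in electronic energy in the gas phase.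

One level remains. That single point brings a 13.6 kcal/mol barrier in electronic energy above the reactant at its lowest located minimum at ωB97X-D/def2-TZVP//B3LYP-D3(BJ)/def2-SVP in the gas phase. With it I note a reaction energy of 0.0 kcal/mol in electronic energy between the separate, relaxed molecules of the two sides at ωB97X-D/def2-TZVP//B3LYP-D3(BJ)/def2-SVP in the gas phase. Set against B3LYP-D3(BJ)/def2-SVP, ωB97X-D/def2-TZVP//B3LYP-D3(BJ)/def2-SVP moves the barrier, counted from the reactant at its lowest located minimum, by 0.7 kcal/mol, which counts as about the same, both in electronic energy in the gas phase.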